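`F[C:8]1=[CH:1][CH:6]=[CH:9][C@H:7]1[SiH3:3]>>F[C:8]1([SiH3:3])[CH:1]=[CH:6][CH:9]=[CH:7]1`

`C[C:8]1=[CH:1][CH:6]=[CH:9][C@@H:7]1[SiH3:3]>>C[C:8]1([SiH3:3])[CH:1]=[CH:6][CH:9]=[CH:7]1`

The pair shown is made of two reactions of a single class: from left to right as drawn, a [1,5]-sigmatropic shift of a silyl group around a cyclopentadiene ring each time.

One group separates the two reactions: the fluoro member carries a fluorine atom on C8, and the methyl member carries a methyl group on that same carbon. On the left-hand side of each reaction stands a five-membered ring of C8, C1, C6, C9 and C7, with C8-C1 and C6-C9 drawn as double bonds; the silyl group, Si3, is bonded to C7, which also bears a hydrogen. On the right-hand side stands the isomer in which Si3 is bonded to C8. For both members the Si3-C8 bond forms and the Si3-C7 bond breaks. C1-C6 and C7-C9 rise to double bonds, while C8-C1 and C6-C9 drop to single bonds. The changed group sits on an atom whose bonds change: on the left-hand side C8 is a doubly bonded ring carbon next to C7, the carbon bearing Si3; on the right-hand side C8 bears both the changed group and Si3.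

A reaction energy is, for both members, the difference between the reactant and the product, each at its lowest located minimum, left-hand side subtracted from right-hand side; the structures of reactants and products were optimised once, at B3LYP-D3(BJ)/def2-SVP, and both levels use them; reaction energies are ranked with their signs, the more negative being the lower, and not ranked at 1.0 kcal/mol or less apart; the reaction energies compared are electronic ones, for the gas phase. Taken at M06-2X/def2-TZVP, the reaction energy is 8.9 kcal/mol in the fluoro member's case and 3.3 kcal/mol in the methyl member's, so that the methyl member lies 5.6 kcal/mol lower. The fluoro member's reaction energy at ωB97M-V/def2-TZVP amounts to 8.4 kcal/mol, the methyl member's to 3.2 kcal/mol: a difference of 5.2 kcal/mol, and the methyl member lies lower. The difference, the methyl member's reaction energy less the fluoro member's, is what a formal exchange would cost or give: the methyl member's reaction forwards together with the fluoro member's backwards. From M06-2X/def2-TZVP to ωB97M-V/def2-TZVP, -0.5 kcal/mol is the shift of the fluoro member's reaction energy and -0.1 kcal/mol that of the methyl member's: the difference goes from -5.6 kcal/mol to -5.2 kcal/mol, a change of 0.4 kcal/mol. In this class, where 132 pairs of 107 reactions are counted, a reaction energy shifts by 0.4 kcal/mol in the median, a difference by 0.3 kcal/mol (sizes only); eight in ten differences change by 0.6 kcal/mol at most; a lower member can be named at M06-2X/def2-TZVP in 114 pairs: at ωB97M-V/def2-TZVP the same member is lower in 111, the other in none, and the call is too close in 3; this pair was itself counted. Looking ahead to the next pair of this class, the difference at M06-2X/def2-TZVP serves as the estimate at ωB97M-V/def2-TZVP, to within 0.6 kcal/mol eight times out of ten; of the 114 ranked pairs the ranking survives in 111; for a single reaction energy the median shift is 0.4 kcal/mol, above the difference's 0.3 kcal/mol yet under two times that; agreement between the two settings is counted; the accuracy of either level is a separate matter. For this pair the rule is off by 0.4 kcal/mol, a miss within the 0.6 kcal/mol that covers eight pairs in ten; and the methyl member keeps the lower reaction energy from M06-2X/def2-TZVP to ωB97M-V/def2-TZVP.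

How often such an estimate holds was counted on some computed cases of the class; for further cases it may hold less often.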